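Two bonds have to be broken and three double bonds made in `CC(=O)N(C)[C:5]1=[CH:1][CH2:6][O:4][C:3](=O)[CH2:8]1>>CC(=O)N(C)[C:5]([CH:1]=[CH2:6])=[CH2:8].O=[C:3]=[O:4]`: C8-C3 and C6-O4 are the bonds to break, and C8-C5, C1-C6 and O4-C3 are the bonds to become double. The step drawn here, read from left to right, is a retro-hetero-Diels-Alder loss of carbon dioxide from a 3,6-dihydro-2-pyranone to a diene.

The reactant `CC(=O)N(C)[C:5]1=[CH:1][CH2:6][O:4][C:3](=O)[CH2:8]1` is a six-membered ring of C5, C1, C6, O4, C3 and C8, with one double bond in the ring, between C5 and C1. C3 is the carbonyl carbon of the ring ester: it bears a carbonyl oxygen and is bonded to the ring oxygen O4 and to C8. C8 is a methylene carbon between C3 and C5. C6 is the other methylene carbon, between O4 and C1, and C1 bears one hydrogen. C5 bears no hydrogen. Its substituent is a nitrogen that carries a methyl group and an acetyl group, and none of the bonds of that substituent is on the list of bonds that change. Neither methylene carbon bears any group beyond its two hydrogens.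

C8-C3 breaks on one side of C3 and O4, and C6-O4 breaks on the other. O4-C3 rises to a double bond, and C5-C1 drops to a single bond. The products are `[CH2:6]=[CH:1][C:5](=[CH2:8])N(C)C(C)=O` and `O=[C:3]=[O:4]`. The ring is gone. New in the diene are the double bond from C5 to the terminal methylene C8 and the double bond from C1 to the terminal methylene C6, with the nitrogen still on C5. In carbon dioxide, C3 now bears two double bonds to oxygen, one of them to O4.

Electronic energies in the gas phase, barriers from the reactant at its lowest located minimum; both levels on geometries from B3LYP-D3(BJ)/def2-SVP. At B3LYP/def2-SVP this step's barrier is 34.5 kcal/mol, at B3LYP-D3(BJ)/def2-SVP 32.9 kcal/mol: a move by -1.6 kcal/mol. That move has a median of -1.0 kcal/mol in its class (476 steps computed alike) and runs from -1.7 kcal/mol to -0.1 kcal/mol in eight of ten: this step lies inside that span. For a next step of this class computed alike: add the class's median to the barrier at B3LYP/def2-SVP and allow for 0.9 kcal/mol: so near the sum came to the barrier at B3LYP-D3(BJ)/def2-SVP in eight of ten or more of these steps. On this step itself 34.5 kcal/mol with the median added gives 33.5 kcal/mol, 0.6 kcal/mol from the 32.9 kcal/mol at B3LYP-D3(BJ)/def2-SVP: within that allowance.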